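Two bonds have to be made in `C[N-:8][N+:5]#[C:2]C(F)(F)F.COCC[C:9]#[CH:3]>>COCC[c:9]1[n:8](C)[n:5][c:2](C(F)(F)F)[cH:3]1`: C2-C3 and N8-C9. I see no drawn bond that has to break. I start on the left. N8 carries the methyl group and the formal negative charge. N5 sits next to it with the formal positive charge. N5 is joined to C2 by a triple bond, and C2 carries the trifluoromethyl group. So the linkage runs from N8 to N5 to C2. In the second molecule, C9 and C3 share a triple bond. C3 carries a hydrogen. C9 carries the chain that ends in the methoxy group.

Now the right side. N8, N5, C2, C3 and C9 stand in a five-membered ring. C2-C3 joins the carbon that bears the trifluoromethyl group to the carbon that bears the hydrogen. N8-C9 joins the nitrogen that bears the methyl group to the carbon that bears the chain. So C3 stands between the trifluoromethyl group and the chain on the ring. The methyl group stays on N8. The step drawn here, read from left to right, is a 1,3-dipolar cycloaddition of a nitrile imine to an alkyne.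

That settles the atoms. Now I need numbers, and I fix my terms. The level is B3LYP-D3(BJ)/def2-SVP in the gas phase, the energies are given in electronic energy and a barrier is counted from the complex of the two partners, unless something else is named. By bond order is meant the Wiberg bond order in the IAO basis. I follow the path from the reactant end. The path runs in one stage.

Where does the transition state lie? The transition state comes at 17% of the stretch of the path in which the bonds change. I look at C2 and C3 there, then at N8 and C9. At 17% of the stretch of the path in which the bonds change, the electronic energy at B3LYP-D3(BJ)/def2-SVP in the gas phase is 8.9 kcal/mol above the complex of the two partners, with C2-C3 at 2.27 Å (bond order 0.23), N8-C9 at 2.59 Å (0.14).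

How high is the climb? It comes out as a barrier of 8.9 kcal/mol above the complex of the two partners, in electronic energy at B3LYP-D3(BJ)/def2-SVP in the gas phase. Beside it stands a barrier of 11.4 kcal/mol above the complex of the two partners, in electronic energy at ωB97M-V/def2-TZVP//B3LYP-D3(BJ)/def2-SVP in the gas phase.

How far have the bond changes come at the transition state? Judged by how far the bond changes have come at the transition state, 14% on average (under 40% early, over 60% late), the transition state is early; the per cent of the stretch says where it lies on the way, which is another measure.

Do C2-C3 and N8-C9 change together or one after the other? Along the path N8-C9 lags behind C2-C3.

How far along the stretch does each bond make its change? C2-C3 has made half of its change by 40% of the stretch of the path in which the bonds change. N8-C9 has made half of its change by 59% of that stretch.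

I go on along the path and look again at C2-C3 and N8-C9. At 48% of the stretch of the path in which the bonds change, the electronic energy at B3LYP-D3(BJ)/def2-SVP in the gas phase is 11.6 kcal/mol below the complex of the two partners, with C2-C3 at 1.73 Å (bond order 0.84), N8-C9 at 2.29 Å (0.50). At 48% of that stretch the path is not yet at its end: the energy there lies 102.7 kcal/mol above the minimum at the product end of the path. The step has a reaction energy that comes to -114.3 kcal/mol between the minima at the two ends of the path, in electronic energy at B3LYP-D3(BJ)/def2-SVP in the gas phase.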